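`c1ccc([S:9][O:2][CH2:5][C:3]#[C:1]c2cccnc2)cc1`

Let's begin with what stays the same in both reactions. You have a phenyl ring on sulfur S9, S9 bonded to oxygen O2, O2 bonded to the methylene carbon C5, and C5 bonded to C3, which is joined to C1 by a triple bond. Here is the reaction as drawn for one of the pair: `c1ccc([S:9][O:2][CH2:5][C:3]#[C:1]c2cccnc2)cc1>>c1ccc([S@@:9]([C:1](c2cccnc2)=[C:3]=[CH2:5])=[O:2])cc1`. Read across it: C1-S9 is a new bond, C5-O2 breaks, and C3-C5 rises to a double bond, as does O2-S9, while C1-C3 is drawn as a double bond in place of the triple bond.

So what changes? Only the group on C1: a 3-pyridyl ring here, and a pentafluorophenyl ring in the partner, `Fc1c(F)c(F)c([C:1]#[C:3][CH2:5][O:2][S:9]c2ccccc2)c(F)c1F`. That group stands directly on an atom that gains a bond. C5, the carbon that gives up its oxygen, is joined to C1 through C3. Two questions are open, then. What happens to the barrier? And which of the two bonds responds at the transition state?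

For all the energies here, the level is ωB97M-V/def2-TZVP//B3LYP-D3(BJ)/def2-SVP in the gas phase, the energies are given in electronic energy and a barrier is counted from the minimum at the reactant end of the path, unless something else is named. In the calculation, from the pentafluorophenyl member to the 3-pyridyl member the barrier in electronic energy above the minimum at the reactant end of the path at ωB97M-V/def2-TZVP//B3LYP-D3(BJ)/def2-SVP in the gas phase goes down by 1.7 kcal/mol, from 26.2 kcal/mol to 24.5 kcal/mol.

Now look at each member's transition state. In both, the reacting atoms form a ring of five atoms, and the transition state is central in both members. When we speak of how far a bond has come, by bond order is meant the Wiberg bond order in the IAO basis, at B3LYP-D3(BJ)/def2-SVP.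

Which bond do you ask about first? Take C1-S9, the new bond on the atom that carries the group. Here the calculation finds that the two members are about the same in the C1-S9 distance and the mean share of their change in bond order that the two forming and breaking bonds have made, all at the transition state.

What about the breaking bond, C5-O2? In the optimised structures, C5-O2 at the transition state of the pentafluorophenyl member, 2.03 Å, is shorter than that bond at the transition state of the 3-pyridyl member, 2.16 Å. Within the 3-pyridyl member, how do the two bonds compare? There, at the transition state of the 3-pyridyl member, C5-O2 is further along than C1-S9.

How evenly do the two bonds change? Computed for both members, the synchronicity at the transition state of the 3-pyridyl member, 0.71, is smaller than that at the transition state of the pentafluorophenyl member, 0.82.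

And where does the step end? You can see that the reaction energy in electronic energy between the minima at the two ends of the path at ωB97M-V/def2-TZVP//B3LYP-D3(BJ)/def2-SVP in the gas phase for the pentafluorophenyl member, 2.4 kcal/mol, and that for the 3-pyridyl member, 1.5 kcal/mol, are about the same.

And the C5-O2 distance at the transition state, beside the barrier?

In this pair the lower barrier in electronic energy above the minimum at the reactant end of the path at ωB97M-V/def2-TZVP//B3LYP-D3(BJ)/def2-SVP in the gas phase goes with the longer C5-O2 distance at the transition state. By experiment this kind of rearrangement runs downhill, even where a calculation makes it uphill: in solution, propargylic sulfenates as a rule turn wholly into the allenyl sulfoxides.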